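`[NH:3]([c:6]1c(C(F)(F)F)ccc[cH:7]1)[C:5]([c:4]1c2c(cccc2)cc[n:1]1)=[O:2]`

Both sides of this step carry the same isoquinoline, the same amide carbon C5 on ring carbon C4, and the same aryl ring with its trifluoromethyl group on N3. Here is the molecule, an isoquinoline amide: `[NH:3]([c:6]1c(C(F)(F)F)ccc[cH:7]1)[C:5]([c:4]1c2c(cccc2)cc[n:1]1)=[O:2]` The moving part is C5-N3, the link between the carbonyl carbon and the nitrogen that holds H3. No bond forms or breaks: this is a turn about the carbon-nitrogen bond in an N-aryl amide. At the start C6 stands on the side of O2, and at the end H3 does. OrbMol v2 (a neural network potential) yielded both geometries and energies.

The forecaster read the start as the usual secondary amide arrangement, with H3 pointing towards ring nitrogen N1 in a compact contact, and judged it unusually well stabilised. Turning about C5-N3, the forecaster reasoned, broke the donation of the nitrogen lone pair into the carbonyl and gave up the hydrogen bond to N1 as well. The aryl ring competed for that lone pair and its electron-poor character made N3 a weaker donor, which pulled the barrier down, though the ortho trifluoromethyl group twisted the ring and blunted the competition. The lost hydrogen bond pushed the other way, and on balance the forecaster placed the barrier somewhat above that of an ordinary secondary amide. At the end, the forecaster pictured the aryl group pushed towards the peri region of the isoquinoline, with both rings twisting out of plane, conjugation lost, and only a little recovered by stacking between the rings. The saddle point was pictured with C5-N3 stretched as it lost its partial double-bond character.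

Okay, on to the calculation. The measure is gas-phase electronic energy, from the starting form. The path climbs to a saddle point 18.1 kcal/mol above the start. The path was traced from a single initial conformer. The end lies 6.1 kcal/mol above the start, which leaves a return barrier of 12.0 kcal/mol. Verdict time on the energies. The forecast of 19.0 kcal/mol for the barrier ended up 0.9 kcal/mol too high. The forecast of 8.0 kcal/mol for the end minus the start proved 1.9 kcal/mol too high. The potential approximates ωB97M-V in def2-TZVPD.

Now the amide core. At the start C5-N3 is 1.36 Å, at the transition state 1.44 Å, at the end 1.37 Å. The guess for the axis at the saddle point, 1.43 Å, lay 0.01 Å too short. C5-O2 runs from 1.22 Å through 1.20 Å at the transition state to 1.21 Å. The angle sum at N3 moves from 360° through about 340° at the transition state to 360°. Just one of the two paths over the top was computed. The torsion O2-C5-N3-H3 moves from about 180° through 114° in the transition state to about 10°, while the dihedral angle O2-C5-N3-C6 passes from about 0° at the start to -116° at the transition state and to about -170° at the end. At the saddle point C6 and H3 straddle the carbonyl plane and lean away from O2.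

Then the ring nitrogen, the atom the forecast counted on. The distance H3···N1 passes from 2.0 Å at the start to 2.6 Å in the transition structure and to 3.8 Å at the end.

Last, the neighbours of the amide join in. The group joined through N3-C6 turns as well: the twist about N3-C6 (zero when flat) reads about 30° in the transition state, against about 15° at the start and about 50° at the end. C5-C4 turns as well on the way: the tilt about C5-C4, counted from flat, is about 0° at the start, about 30° at the saddle and about 55° at the end.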